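`C[N-:2][N+:9]#[C:4]C(F)(F)F.CO[C:5]#[CH:1]`

Look with me at the ring of five reacting atoms at the saddle point: C1, C5, N2, N9 and C4. Where do they come from? Three belong to `C[N-:2][N+:9]#[C:4]C(F)(F)F`, a chain in which N2 carries a methyl group and a formal negative charge, N9 a formal positive charge, and C4 the trifluoromethyl group. The other two belong to `CO[C:5]#[CH:1]`, where C5 carries the methoxy group and C1 a hydrogen atom.

Which bonds have to change on the way to `CO[c:5]1[n:2](C)[n:9][c:4](C(F)(F)F)[cH:1]1`? Read it off the drawings. C4-C1 forms, and N2-C5 forms as well, so a ring closes between the two molecules. You can also see that the triple bond C1-C5 of the alkyne is drawn in the product as a ring bond, and the triple bond C4-N9 likewise. The methoxy group ends up beside the nitrogen atom that bears the methyl group.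

Now you need an energy, and an energy always belongs to some level. Here is the convention: what follows is electronic energy at B3LYP-D3(BJ)/def2-SVP in the gas phase wherever nothing else is named, with each barrier counted from the separated molecules. The saddle point and the minima on both sides were optimised at that level, and each other level named below is a single point on those structures.

How high is the climb at the geometry's own level? The computed answer is a 3.8 kcal/mol barrier in electronic energy above the separated molecules at B3LYP-D3(BJ)/def2-SVP in the gas phase. And what does the whole step release? For that the calculation finds a -125.1 kcal/mol reaction energy in electronic energy between the separate, relaxed molecules of the two sides at B3LYP-D3(BJ)/def2-SVP in the gas phase.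

What remains when the dispersion term is left out? You then get an 8.8 kcal/mol barrier in electronic energy above the separated molecules at B3LYP/def2-SVP//B3LYP-D3(BJ)/def2-SVP in the gas phase. Said as a shift, at B3LYP-D3(BJ)/def2-SVP, in electronic energy, the D3(BJ) dispersion term lowers the barrier, counted from the separated molecules, by 5.0 kcal/mol.

Next, keep the dispersion term and exchange the basis set. What does the first alternative give? It yields a 3.0 kcal/mol barrier in electronic energy above the separated molecules at B3LYP-D3(BJ)/6-31G(d)//B3LYP-D3(BJ)/def2-SVP in the gas phase. Against the starting level, set against B3LYP-D3(BJ)/def2-SVP, B3LYP-D3(BJ)/6-31G(d)//B3LYP-D3(BJ)/def2-SVP moves the barrier, counted from the separated molecules, by 0.8 kcal/mol, which counts as about the same, both in electronic energy in the gas phase.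

And the last basis set of the series? There the saddle point stands at a 6.8 kcal/mol barrier in electronic energy above the separated molecules at B3LYP-D3(BJ)/def2-TZVP//B3LYP-D3(BJ)/def2-SVP in the gas phase. The reaction energy comes out as a -115.9 kcal/mol reaction energy in electronic energy between the separate, relaxed molecules of the two sides at B3LYP-D3(BJ)/def2-TZVP//B3LYP-D3(BJ)/def2-SVP in the gas phase. As for the barrier, set against B3LYP-D3(BJ)/def2-SVP, B3LYP-D3(BJ)/def2-TZVP//B3LYP-D3(BJ)/def2-SVP raises the barrier, counted from the separated molecules, by 3.0 kcal/mol, both in electronic energy in the gas phase.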